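In the drawing `COC[NH+:3](COC)[BH3-:5].C[CH:9]=[O:1]>>COC[N:3](COC)[BH2:5].C[CH2:9][OH:1]`, N3 carries two methoxymethyl arms and H3, B5 carries H5, and C9 of the carbonyl partner carries a methyl group. The other member puts a hydrogen on C9 in place of that methyl, with `[CH2:9]=[O:1]` as the carbonyl partner, and the boron-nitrogen partner `[BH3-:5][NH+:3](COC)COC` is common to both. Reading across the arrow, H3-O1 and H5-C9 form while H3-N3 and B5-H5 break. The group that changes sits directly on C9, an atom that gains a bond, with O1 as its neighbour across the carbonyl.

The forecaster reasoned that a methyl group on C9 would push electron density into the carbonyl and make that carbon a poorer target for the incoming hydride. A methyl group should also get in the way of boron and its hydrogens in the compact cyclic arrangement. The forecaster thought that a more basic O1 in the methyl case could help the proton transfer a little, and it judged the hydride's move to count for more in the barrier. The forecaster concluded that the hydrogen member would have the lower barrier, and it guessed the width of the gap.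

Energies are given in electronic energy at ωB97M-V/def2-TZVP//B3LYP-D3(BJ)/def2-SVP in the gas phase, unless something else is named, and a barrier is counted from the separated molecules. The blind forecast that the hydrogen member would have the lower barrier holds: the barrier in electronic energy above the separated molecules at ωB97M-V/def2-TZVP//B3LYP-D3(BJ)/def2-SVP in the gas phase for the methyl member, 6.3 kcal/mol, is higher than that for the hydrogen member, 3.7 kcal/mol. Between the two members, the barrier in electronic energy above the separated molecules at ωB97M-V/def2-TZVP//B3LYP-D3(BJ)/def2-SVP in the gas phase of the methyl member lies 2.6 kcal/mol above that of the hydrogen member. For the width of that gap, the blind forecast of 3.0 kcal/mol for the gap by which the hydrogen member would lie below the other, both barriers taken in electronic energy above the separated molecules at ωB97M-V/def2-TZVP//B3LYP-D3(BJ)/def2-SVP in the gas phase, came out 0.4 kcal/mol too large, which counts as a hit.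

Now to the saddle points, beginning with the hydrogen that lands on the varied carbon. Bond orders are Wiberg bond orders in the IAO basis, at B3LYP-D3(BJ)/def2-SVP, and the transition state is early in both members. The methyl member shows lengths of 1.38 Å for H3-O1 and 1.34 Å for H5-C9 and 1.14 Å for H3-N3 and 1.39 Å for B5-H5 at the transition state of the methyl member. The hydrogen member shows lengths of 1.45 Å for H3-O1 and 1.37 Å for H5-C9 and 1.11 Å for H3-N3 and 1.38 Å for B5-H5 at the transition state of the hydrogen member. The two members are about the same in the H5-C9 distance, the B5-H5 distance, the mean share of their change in bond order that the four forming and breaking bonds have made and the synchronicity, all at the transition state. On H5, at the transition state of the methyl member, B5-H5 and H5-C9 are about equally far along, and B5-H5 and H5-C9 are about equally far along at the transition state of the hydrogen member.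

The bonds of H3 come next. At the transition state of the methyl member, H5-C9 is further along than H3-O1, and H5-C9 is further along than H3-O1 at the transition state of the hydrogen member. For H3 on its own in the methyl member, at the transition state of the methyl member, H3-O1 and H3-N3 are about equally far along. At the oxygen end, H3-O1 at the transition state of the hydrogen member, 1.45 Å, is longer than that bond at the transition state of the methyl member, 1.38 Å.

The products are `BN(COC)COC` with `CCO` in the methyl member and with `CO` in the hydrogen member. The reaction energy in electronic energy between the separate, relaxed molecules of the two sides at ωB97M-V/def2-TZVP//B3LYP-D3(BJ)/def2-SVP in the gas phase for the methyl member, -22.4 kcal/mol, is higher than that for the hydrogen member, -27.9 kcal/mol.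

Does the H3-O1 distance at the transition state go along with the barrier in this pair?

In this pair the lower barrier in electronic energy above the separated molecules at ωB97M-V/def2-TZVP//B3LYP-D3(BJ)/def2-SVP in the gas phase goes with the longer H3-O1 distance at the transition state.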